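Let us start with what we can see on the board. Here is the nitrile oxide `Fc1ccc([C:7]#[N+:2][O-:4])cc1`, with the fluorophenyl ring sitting on C7, then N2 with its formal plus charge, then O4 with its formal minus charge. Its partner is the alkene `C/[CH:1]=[CH:6]/C(F)(F)F`, where C1 carries the methyl group, C6 carries the trifluoromethyl group, and the two groups stand trans across the double bond.

We have two ends on the dipole and two ends on the alkene, so there are two ways of joining them. Path 1 is `Fc1ccc([C:7]#[N+:2][O-:4])cc1.C/[CH:1]=[CH:6]/C(F)(F)F>>C[C@@H:1]1[C:7](c2ccc(F)cc2)=[N:2][O:4][C@H:6]1C(F)(F)F`, where C7-C1 forms and O4-C6 forms. Path 2 is `Fc1ccc([C:7]#[N+:2][O-:4])cc1.C/[CH:1]=[CH:6]/C(F)(F)F>>C[C@H:1]1[O:4][N:2]=[C:7](c2ccc(F)cc2)[C@@H:6]1C(F)(F)F`, where C7-C6 forms and O4-C1 forms. Each path makes one carbon-carbon bond and one carbon-oxygen bond, and what we change is which alkene carbon takes which end of the dipole. In the ring of path 1 we find C7 next to the methyl-bearing carbon, and in the ring of path 2 we find C7 next to the carbon with the trifluoromethyl group. On both paths the reacting atoms form a ring of five atoms at the transition state.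

The forecaster mistook C7 for the nucleophilic end of the dipole, which in a nitrile oxide is the oxygen. It reasoned that the inductive pull of the trifluoromethyl group would concentrate the acceptor coefficient on the remote carbon C1. C7 should then bond to C1 and O4 should close onto C6, the pairing of path 1. The forecaster judged that the smaller oxygen end beside the trifluoromethyl group would also favour path 1. The forecaster argued that the methyl group would pull the other way but that it would be too weak a director to reverse this. The forecaster expected that path 1 would have the lower barrier and that the two barriers would stand apart by a clear margin.

Unless something else is named, an energy here is an electronic energy at ωB97M-V/def2-TZVP on geometries from B3LYP-D3(BJ)/def2-SVP in the gas phase, and a barrier is counted from the separated molecules. The blind forecast that path 1 would have the lower barrier does not hold: the barrier in electronic energy above the separated molecules at ωB97M-V/def2-TZVP//B3LYP-D3(BJ)/def2-SVP in the gas phase on path 2, 13.0 kcal/mol, is lower than that on path 1, 14.8 kcal/mol. As to the size of the gap, the blind forecast of 2.0 kcal/mol for the gap by which path 1 would lie below the other, both barriers taken in electronic energy above the separated molecules at ωB97M-V/def2-TZVP//B3LYP-D3(BJ)/def2-SVP in the gas phase, came out 3.8 kcal/mol too large. The barrier in electronic energy above the separated molecules at ωB97M-V/def2-TZVP//B3LYP-D3(BJ)/def2-SVP in the gas phase of path 2 lies 1.8 kcal/mol below that of path 1, and path 2 is favoured over path 1, of the paths computed.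

Now we look inside the two transition states, and we need our yardsticks on the board: charges are IAO charges and bond orders are Wiberg bond orders in the IAO basis, at B3LYP-D3(BJ)/def2-SVP. Along the reaction coordinate, the transition state is early in both paths. Set side by side, the two paths are about the same in the mean share of their change in bond order that the two forming bonds have made, the charge on C7 and the charge on O4, all at the transition state.

Where the two saddle points part company, the synchronicity at the transition state of path 1, 0.86, is smaller than that at the transition state of path 2, 0.95. Next we write down the charges on the two alkene carbons. Path 1 shows C1 with a charge of -0.12 e at the transition state of path 1 and C6 with a charge of -0.17 e. Path 2 shows C1 with a charge of -0.05 e at the transition state of path 2 and C6 with a charge of -0.24 e.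

We glance at the two products next. The reaction energy in electronic energy between the separate, relaxed molecules of the two sides at ωB97M-V/def2-TZVP//B3LYP-D3(BJ)/def2-SVP in the gas phase on path 1, -48.9 kcal/mol, and that on path 2, -49.8 kcal/mol, are about the same. A final pair of barriers goes on the board: the barrier in electronic energy above the separated molecules at B3LYP-D3(BJ)/def2-SVP in the gas phase on path 1, 10.2 kcal/mol, is higher than that on path 2, 8.3 kcal/mol.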